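`CO[C:9](=[CH2:1])[O:5][CH2:7][C:2](c1ccco1)=[CH2:6]`

What happens to the atoms of this ether when it rearranges, and what barrier does the step have?

Begin with the ring of six reacting atoms at the saddle point, C1, C9, O5, C7, C2 and C6, which belong to this reaction: `CO[C:9](=[CH2:1])[O:5][CH2:7][C:2](c1ccco1)=[CH2:6]>>CO[C:9]([CH2:1][CH2:6][C:2](c1ccco1)=[CH2:7])=[O:5]`. The step drawn here, read from left to right, is a Claisen-type [3,3]-sigmatropic rearrangement of an allyl vinyl or allyl aryl ether, sulfide or amine.

In the reactant, C9 carries a methoxy group and stands in a double bond to the methylene carbon C1. C9 is also bonded to O5, and O5 leads on to the methylene carbon C7. C7 is bonded to C2, which carries a furan ring, attached at the ring carbon next to the furan oxygen, and stands in a double bond to the methylene carbon C6. Between the two ends of the step, C1-C6 forms and O5-C7 breaks. C9-O5 rises to a double bond, C7-C2 rises to a double bond, C1-C9 drops to a single bond and C2-C6 drops to a single bond. The product is a methyl ester: C9 is now the carbonyl carbon, C1 and C6 are methylene carbons joining it to C2, and C7 is the terminal methylene of the new double bond at C2.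

One level throughout, B3LYP-D3(BJ)/def2-SVP, gas phase, geometries and harmonic frequencies included; in this class one molecule passes through the saddle point; each barrier is taken from the reactant at its lowest located minimum. The energy that vibrations keep at absolute zero, the zero-point energy, differs between starting point and saddle point: that difference is added to the electronic barrier. The electronic barrier of this step, 21.4 kcal/mol, becomes 20.0 kcal/mol with zero-point energy: the correction amounts to -1.4 kcal/mol. 2,211 steps of the class are counted: their median correction is -1.4 kcal/mol, and four of five run from -1.8 kcal/mol to -0.9 kcal/mol; this step's correction lies inside that range. For a further step of the class: its electronic barrier less 1.4 kcal/mol, margin 0.5 kcal/mol: enough in at least four of five counted steps. Here: 21.4 kcal/mol less 1.4 kcal/mol leaves 20.0 kcal/mol, against 20.0 kcal/mol computed: 0.0 kcal/mol apart, inside the margin. The transition state computed for this step is a boat; the chair lies lower in energy.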